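At the reactant end of the path, before any bond has started to change, the two partners are still two intact molecules, with every bond as drawn on the left. The reaction as drawn is `[CH3:4][OH:1].C/[N:2]=[CH:5]/c1cccnc1>>[CH2:4]=[O:1].C[NH:2][CH2:5]c1cccnc1`. As drawn, from left to right, this step is an uncatalysed transfer of two hydrogens from an alcohol to an imine.

The alcohol is methanol, `[CH3:4][OH:1]`, and the imine is `C/N=C/c1cccnc1`. Methanol has one carbon, C4, and one oxygen, O1. C4 carries three hydrogens and no other group; H4 is the one of the three that moves, and the remaining two stay on C4 through the step. O1 is bonded to C4 and to H1.

The imine has its double bond between N2 and C5. N2 bears a methyl group and carries no hydrogen at this end of the path. C5 bears one hydrogen of its own and a pyridine ring, a six-membered ring with one nitrogen. The ring is joined to C5 through a ring carbon that is separated from the ring nitrogen by one further ring carbon. The methyl group therefore sits on the nitrogen end of the imine double bond, and the ring sits on its carbon end. No bond of the methyl group or of the ring changes in the step.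

Four bonds form or break. H4 passes from carbon to carbon: H4-C4 breaks and H4-C5 forms. H1 passes from oxygen to nitrogen: O1-H1 breaks and H1-N2 forms. Two further bonds change in order alone: C4-O1 rises to a double bond, and C5-N2 drops to a single bond.

At the other end of the path stand two new molecules. Methanol has become formaldehyde, `[CH2:4]=[O:1]`, in which C4 holds its two remaining hydrogens and O1 carries none. The imine has become the secondary amine `C[NH:2][CH2:5]c1cccnc1`. In that amine N2 is bonded to the methyl group, to the former H1 and to C5, and C5 is a methylene carbon that carries the pyridine ring, its own hydrogen and the former H4.

A bond's progress is the share made of its change in Wiberg bond order from end to end of the path; the energies, electronic, in the gas phase, at B3LYP-D3(BJ)/def2-SVP, count from the complex of the two partners. The step has a barrier of 35.2 kcal/mol and a reaction energy of +11.8 kcal/mol. At the saddle point H4-C5 measures 1.53 Å (bond order 0.33), H1-N2 measures 1.10 Å (bond order 0.68), H4-C4 measures 1.29 Å (bond order 0.57) and O1-H1 measures 1.47 Å (bond order 0.21). 55%: so far, on the mean, the four forming and breaking bonds have come at the saddle point; over 92 steps of the class, computed alike, the median is 51%, and the middle eight tenths run from 49% to 56%: this step lies at the upper edge of that span, within a point of its end. Halved at the median of their reaction energies, +4.0 kcal/mol, these steps show a median of 50% at the saddle points of the half with the lower reaction energies and of 54% in the other half: in this class the bonds have come less far at the saddle points of the steps with the lower reaction energies; this step is of the half with the higher reaction energies. Beside two other classes computed alike, from the most downhill on, each with its median reaction energy and the median of how far the bonds have come at its saddle points: a retro-Diels-Alder loss of carbon dioxide from the bicyclic adduct of a 2-pyrone and an alkyne, 247 steps: -53.1 kcal/mol, 39%; a ring closure of an N-acyl nitrile imine to a 1,3,4-oxadiazole, 97 steps: -31.8 kcal/mol, 16%; this step's class, 92 steps: +4.0 kcal/mol, 51%. Within 5 points of the median of this step's class: there lie eight of ten or more of its steps, and so much a next step of the class has to allow for; less far the lower that next step's reaction energy. At the more reliable ωB97M-V/def2-TZVP the median reaction energy for the ring closure of an N-acyl nitrile imine to a 1,3,4-oxadiazole would be about -41 kcal/mol in place of -31.8 kcal/mol.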